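The reactant `[H]/N=[C:4]1\[N:6]2/[C:5](=C(\C)N)[CH:3]12` is a bicycle of two fused three-membered rings that share the bond between C3 and N6. C4 and C5 are the two bridging atoms. C4 carries an exocyclic imine nitrogen with its hydrogen, and C5 carries an exocyclic double bond to a carbon that bears a methyl group and an amino group. C3 holds a single hydrogen. In the product `CC(N)=[C:5]=[CH:3][N:6]=[C:4]=N` the rings are gone and an open chain remains. C3-C4 breaks and N6-C5 breaks, while the bond shared by the two rings stays. C3-C5 rises to a double bond, which makes C5 the middle carbon of an allene. N6-C4 rises to a double bond, which makes C4 the middle carbon of a carbodiimide. The four reacting atoms form a ring of four atoms in the transition state.

From the structures one would expect the opening of so small a cage to release much energy. The forecaster reasoned that the bridgehead nitrogen weakens its ring bonds and that the amino group pushes electron density toward C5. It reasoned that C5 could therefore let go of N6 easily, so that the barrier should lie below that of a plain hydrocarbon cage. The forecaster judged N6-C5 to be the weaker and more polarized of the two breaking bonds, so it expected N6-C5 to go before C3-C4. The forecaster argued that so large a release of energy should put the transition state early. The forecaster pictured a path in two stages, in which N6-C5 would rupture and C3-C4 would give way only as the chain straightens.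

Two conventions are needed to follow the path. For the energies, what follows is electronic energy at B3LYP-D3(BJ)/def2-SVP in the gas phase wherever nothing else is named, with each barrier counted from the minimum at the reactant end of the path. For the bonds, the bond orders are of Wiberg's kind, in the IAO basis and the charges are IAO charges.

The place to begin is the reactant end of the stretch, with both ring bonds in view: 1% into the stretch of the path in which the bonds change, the electronic energy at B3LYP-D3(BJ)/def2-SVP in the gas phase stands at 8.4 kcal/mol above the minimum at the reactant end of the path; C3-C4 is 1.45 Å long (bond order 0.98), N6-C5 is 1.54 Å long (0.88). The next thing to look at is how the two bonds stand beside each other near the middle of the stretch, just past the top of the profile: 51% into that stretch the energy stands at 26.0 kcal/mol; C3-C4 is 1.59 Å long (bond order 0.67), N6-C5 is 2.25 Å long (0.27).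

On the sequence of the two cleavages: the blind forecast that N6-C5 would change before C3-C4 along the path holds: along the path C3-C4 lags behind N6-C5. On the number of stages: the forecast that the path would run in two stages does not hold: along the path the bonds change in one stage.

Where does the top of the profile lie? The calculation shows that the transition state comes at 40% of the stretch of the path in which the bonds change. On the position of the transition state: the blind forecast that the transition state would be early does not hold: judged by how far the bond changes have come, the transition state is central.

How high is the top? For this ring opening the calculation gives a barrier of 27.7 kcal/mol in electronic energy above the minimum at the reactant end of the path at B3LYP-D3(BJ)/def2-SVP in the gas phase. A single-point energy on the same geometries gives a barrier of 28.9 kcal/mol in electronic energy above the minimum at the reactant end of the path at ωB97M-V/def2-TZVP//B3LYP-D3(BJ)/def2-SVP in the gas phase. On the height of the barrier: the blind forecast of 24.0 kcal/mol for the barrier in electronic energy above the minimum at the reactant end of the path at B3LYP-D3(BJ)/def2-SVP in the gas phase was 3.7 kcal/mol too low.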